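`COC(=O)[C@@:7]12C[C@@H](C(F)(F)F)[C@@H:2]([CH:5]=[CH:4]1)[O:6][C:3]2=O`

The bonds at stake are C7-C3 and C2-O6, the two marked for breaking in the reaction as drawn: `COC(=O)[C@@:7]12C[C@@H](C(F)(F)F)[C@@H:2]([CH:5]=[CH:4]1)[O:6][C:3]2=O>>COC(=O)[C:7]1=[CH:4][CH:5]=[CH:2][C@H](C(F)(F)F)C1.O=[C:3]=[O:6]`. As drawn, from left to right, this step is a retro-Diels-Alder loss of carbon dioxide from the bicyclic adduct of a 2-pyrone and an alkene.

The reactant is a bridged bicyclic lactone with C7 and C2 as its bridgeheads. Three bridges of two atoms each join these bridgeheads, and any two of the bridges, with C7 and C2, make a six-membered ring. One bridge is the alkene unit, in which C4 is attached to C7, C5 is attached to C2, and each of these two carbons bears one hydrogen. The second is the lactone unit, in which C3 carries the carbonyl oxygen and is attached to C7, while O6 is attached to C2. The third is saturated: a methylene carbon on C7 and, on C2, a methine carbon that bears the trifluoromethyl group. C7 also bears the methyl ester group and no hydrogen, whereas C2 bears one hydrogen.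

The two breaking bonds are the attachments of the lactone bridge to its bridgeheads. No bond forms between atoms that were apart. C7-C4 rises to a double bond, C5-C2 rises to a double bond, C4-C5 drops to a single bond, and O6-C3 rises to a double bond. The carbocycle `COC(=O)[C:7]1=[CH:4][CH:5]=[CH:2][C@H](C(F)(F)F)C1` is new as a cyclohexadiene, with the ester group now on the alkene carbon C7 and one hydrogen on the alkene carbon C2. C3 leaves with both its oxygens as `O=C=O`.

The two barriers are taken from the reactant at its lowest located minimum; one level serves throughout, B3LYP-D3(BJ)/def2-SVP, for geometries and harmonic frequencies too; free energies are for an ideal gas at 1 atm, 298.15 K; in this class one molecule passes through the saddle point. To reach a free energy of activation the electronic barrier is corrected for zero-point energy, for thermal enthalpy and, through minus the temperature times its change, for entropy. In electronic energy the barrier is 29.6 kcal/mol, in free energy 26.8 kcal/mol: this step's correction comes to -2.8 kcal/mol. -0.9 kcal/mol is the entropy term by itself: translation and nearly all rotation of the single molecule carry through to the saddle point unchanged. Among 244 steps of this class the correction runs from -3.5 kcal/mol to -2.6 kcal/mol in four cases of five, with -3.0 kcal/mol as its median; the step told here lies inside that range. The rule to carry over: electronic barrier less 3.0 kcal/mol gives the barrier in free energy, within 0.5 kcal/mol for at least four in five counted steps. Applied here the rule yields 26.6 kcal/mol, the calculation 26.8 kcal/mol; that leaves 0.2 kcal/mol, which is inside the margin.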